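Which bonds have to change? In `COc1ccc(/[CH:9]=[CH:1]/[CH2:6][O:2][CH:7]=[CH2:4])cc1`, C4-C9 has to form and O2-C6 has to break. Look at where these atoms sit. C4 is the methylene end of the vinyl group on oxygen, and C9 is the alkene carbon that carries the methoxyphenyl ring. O2 is the ether oxygen, and C6 is the methylene carbon between it and the other alkene carbon, C1. Walk round from C4 and you pass C7, O2, C6, C1 and C9 before you come back to C4: the reacting atoms form a ring of six. The drawing tells you the rest. C7-O2 rises to a double bond and C6-C1 rises to a double bond, while C4-C7 drops to a single bond and C1-C9 drops to a single bond. The whole change, as drawn, is `COc1ccc(/[CH:9]=[CH:1]/[CH2:6][O:2][CH:7]=[CH2:4])cc1>>COc1ccc([C@H:9]([CH2:4][CH:7]=[O:2])[CH:1]=[CH2:6])cc1`.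

So where is the fork? You will find it in the shape of the saddle point, with the same bonds made and broken from the same reactant on both paths. The two paths go by the names chair and boat. At the chair saddle point, the six atoms of the ring lie roughly as in the chair form of cyclohexane; at the boat saddle point, they lie roughly as in its boat form. The products are drawn as mirror images: the chair path ends in `[CH2:6]=[CH:1][C@@H:9]([CH2:4][CH:7]=[O:2])c1ccc(OC)cc1` and the boat path in `[CH2:6]=[CH:1][C@H:9]([CH2:4][CH:7]=[O:2])c1ccc(OC)cc1`, but the configuration drawn at C9 is arbitrary, since each path gives both enantiomers from the achiral reactant.

That leaves three open questions. How far has each bond come at each transition state? How high is each barrier, counted from the shared reactant? And what sets the two saddle points apart?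

For the bond changes, note that the bond orders are of Wiberg's kind, in the IAO basis, at B3LYP-D3(BJ)/def2-SVP. Take the chair path. Of the two bonds, which has moved further by the saddle point? At the chair transition state, C4-C9 is less advanced than O2-C6. Now put the same question to the boat path. At the boat transition state, C4-C9 is less advanced than O2-C6. And where along the path does each saddle point stand? The transition state is central in both paths.

How high are the barriers, then? For the energies from here on, the level is ωB97M-V/def2-TZVP//B3LYP-D3(BJ)/def2-SVP in the gas phase, the energies are given in electronic energy and a barrier is counted from the reactant at its lowest located minimum, unless something else is named. Put the two saddle points on their shared zero, and going from the boat path to the chair path lowers the barrier in electronic energy above the reactant at its lowest located minimum at ωB97M-V/def2-TZVP//B3LYP-D3(BJ)/def2-SVP in the gas phase by 4.1 kcal/mol, from 37.3 kcal/mol to 33.2 kcal/mol. In the calculation, the chair path is favoured over the boat path, of the paths computed.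

What differs between the two saddle points? Take O2-C6, the bond that breaks. The share of its change in bond order that O2-C6 has made at the boat transition state, 67%, is larger than that at the chair transition state, 61%. How evenly do the two bonds change on each path? The synchronicity at the chair transition state, 0.65, is larger than that at the boat transition state, 0.57. On the remaining measures of progress, the two paths are about the same in the mean share of their change in bond order that the two forming and breaking bonds have made and the share of its change in bond order that C4-C9 has made, all at the transition state.

And what about the products? The reaction energy in electronic energy between the reactant and the product, each at its lowest located minimum at ωB97M-V/def2-TZVP//B3LYP-D3(BJ)/def2-SVP in the gas phase on the boat path, -13.1 kcal/mol, and that on the chair path, -13.1 kcal/mol, are about the same.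

One last comparison, for you to weigh beside the gap you met above: the barrier in electronic energy above the reactant at its lowest located minimum at B3LYP-D3(BJ)/def2-SVP in the gas phase on the boat path, 30.7 kcal/mol, is higher than that on the chair path, 27.8 kcal/mol.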